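In `Br[C:8]#[N+:2][O-:6]` the carbon C8 carries a bromine atom and is triply bonded to N2, which carries the oxygen O6. In `C[C:1](C)=[CH:5]c1ccc(Br)cc1` the alkene carbon C1 bears two methyl groups, while C5 bears one hydrogen and a bromophenyl ring. The step as drawn joins the two: `Br[C:8]#[N+:2][O-:6].C[C:1](C)=[CH:5]c1ccc(Br)cc1>>C[C:1]1(C)[C:8](Br)=[N:2][O:6][C@@H:5]1c1ccc(Br)cc1`. The step drawn here, read from left to right, is a 1,3-dipolar cycloaddition of a nitrile oxide to an alkene. C8-C1 and O6-C5 form, and the ring that closes holds the five atoms C1, C8, N2, O6 and C5. C1-C5 drops to a single bond, and C8-N2 drops to a double bond.

The forecaster reasoned that the bromine-bearing C8 must approach the alkene end with both methyl groups. These methyl groups would have to rotate away as C1 pyramidalizes. Bromine on C8 should make the dipole somewhat more electrophilic and add little extra hindrance. The forecaster concluded that the cost at C1 should dominate the electronic match at the benzylic C5. A barrier moderately above that of an unhindered terminal alkene would be the result. The forecaster argued that trading the alkene pi bond and one pi bond of the nitrile oxide for two new single bonds should be strongly downhill. Relief of the dipolar character should add to this. Lost conjugation at the ring and the new quaternary centre would temper it somewhat.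

How high is the saddle point? Unless something else is named, barriers are counted from the separated molecules and given in electronic energy, in the gas phase, at ωB97M-V/def2-TZVP//B3LYP-D3(BJ)/def2-SVP. The calculation gives a barrier of 12.7 kcal/mol at ωB97M-V/def2-TZVP//B3LYP-D3(BJ)/def2-SVP in the gas phase, in electronic energy, above the separated molecules. The blind forecast of 15.5 kcal/mol for the barrier in electronic energy above the separated molecules at ωB97M-V/def2-TZVP//B3LYP-D3(BJ)/def2-SVP in the gas phase turned out 2.8 kcal/mol too high.

The same saddle point can be quoted in other kinds of energy. Next comes a barrier of 13.2 kcal/mol at ωB97M-V/def2-TZVP//B3LYP-D3(BJ)/def2-SVP in the gas phase, in electronic energy with zero-point energy, above the separated molecules. After it stands a barrier of 12.6 kcal/mol at ωB97M-V/def2-TZVP//B3LYP-D3(BJ)/def2-SVP in the gas phase, in enthalpy, above the separated molecules. The free energy of activation is the difference in free energy between the saddle point and its starting state, the quantity on which a rate constant depends. The harmonic treatment brings a barrier of 25.6 kcal/mol at ωB97M-V/def2-TZVP//B3LYP-D3(BJ)/def2-SVP in the gas phase, in free energy (harmonic, 1 atm), above the separated molecules. A change of standard state brings a barrier of 23.7 kcal/mol at ωB97M-V/def2-TZVP//B3LYP-D3(BJ)/def2-SVP in the gas phase, in free energy (harmonic, 1 M), above the separated molecules. The treatment of low modes brings a barrier of 25.8 kcal/mol at ωB97M-V/def2-TZVP//B3LYP-D3(BJ)/def2-SVP in the gas phase, in free energy (low modes after Grimme, 1 atm), above the separated molecules. With both choices applied, the saddle point carries a barrier of 24.0 kcal/mol at ωB97M-V/def2-TZVP//B3LYP-D3(BJ)/def2-SVP in the gas phase, in free energy (low modes after Grimme, 1 M), above the separated molecules.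

A barrier also needs a zero, and two partners offer two. The second zero gives a barrier of 17.4 kcal/mol at ωB97M-V/def2-TZVP//B3LYP-D3(BJ)/def2-SVP in the gas phase, in electronic energy, above the complex of the two partners. In the last kind of energy it gives a barrier of 19.0 kcal/mol at ωB97M-V/def2-TZVP//B3LYP-D3(BJ)/def2-SVP in the gas phase, in free energy (low modes after Grimme, 1 M), above the complex of the two partners. The gap between the two zeros has its own figure at the level of the geometries. Counted from the complex of the two partners the barrier in electronic energy at B3LYP-D3(BJ)/def2-SVP in the gas phase is 6.9 kcal/mol higher than counted from the separated molecules. The depth of the complex is no sharp number here: in a double-zeta basis close partners borrow each other's basis functions, and that lowers both the complex and the transition state by a few kcal/mol against the separated molecules.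

Where the step leads comes last. The path has a -52.7 kcal/mol reaction energy at ωB97M-V/def2-TZVP//B3LYP-D3(BJ)/def2-SVP in the gas phase, in electronic energy, between the minima at the two ends of the path. The reaction has a -58.0 kcal/mol reaction energy at ωB97M-V/def2-TZVP//B3LYP-D3(BJ)/def2-SVP in the gas phase, in electronic energy, between the separate, relaxed molecules of the two sides. The blind forecast of -40.0 kcal/mol for the reaction energy in electronic energy between the separate, relaxed molecules of the two sides at ωB97M-V/def2-TZVP//B3LYP-D3(BJ)/def2-SVP in the gas phase turned out 18.0 kcal/mol too high.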